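A methoxy group and a cyano group are the substituents that the drawing places on or next to the reacting atoms in `CO[C:9]1=[CH:8]C[CH:2]=[CH:4]1.N#C[C:5]#[CH:7]>>CO[C:9]1=[CH:4][C@H:2]2C[C@@H:8]1[CH:7]=[C:5]2C#N`.

As drawn, from left to right, this step is a Diels-Alder reaction with an alkyne as the dienophile.

The molecule on the left with the ring is a methoxy-substituted cyclopentadiene: its five-membered carbon ring has double bonds at C8-C9 and C2-C4, a single bond at C9-C4, and an unlabelled methylene carbon between C8 and C2. The methoxy group stands on C9, the direct neighbour of the reacting atom C8, while the other reacting atom, C2, carries hydrogen and has C4 as its neighbour. The partner is cyanoacetylene, whose triple bond C7-C5 has hydrogen on C7 and the cyano group on C5. The product side holds one bicyclic molecule. Its two new bonds are C8-C7, which joins the hydrogen-bearing alkyne carbon to the neighbour of C9, and C2-C5, which joins the cyano-bearing carbon to C2. No bond is gone outright. C8-C9 and C2-C4 each drop to a single bond, C9-C4 rises to a double bond, and C7-C5 is a double bond in the product. The product's six-membered ring runs through C8, C9, C4, C2, C5 and C7, and the methylene carbon bridges C2 and C8.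

Reaction energies are differences between the separate, relaxed molecules of the two sides; the comparison is of electronic energies in the gas phase; the geometries come from B3LYP-D3(BJ)/def2-SVP and stay the same at both levels.

For this step the calculation gives a reaction energy of -37.1 kcal/mol at M06-2X/def2-TZVP and of -41.2 kcal/mol at ωB97M-V/def2-TZVP; the shift is -4.1 kcal/mol.

Over 121 counted steps of this class, shifts run from -5.1 kcal/mol to -3.3 kcal/mol in eight cases of ten, with a median of -4.1 kcal/mol; among those counted, this step lies inside that span.

On a further step of the class, take 4.1 kcal/mol off its reaction energy at M06-2X/def2-TZVP to estimate the one at ωB97M-V/def2-TZVP; 1.0 kcal/mol is the margin, that span's farthest reach from its median; that margin is on the change of level alone.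

On this step -37.1 kcal/mol less 4.1 kcal/mol gives -41.2 kcal/mol, which is the value computed at ωB97M-V/def2-TZVP to the tenth.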